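The drawn step, `O(c1ccc(cc1Cl)OC(F)(F)F)CCOc1cc2C[C:8](Oc2cc1)C(C)C.COC([CH:1]=[CH2:6])=O>>C(Oc1ccc2c(C[C@:8]([CH2:6][CH:1]C(=O)OC)(O2)C(C)C)c1)COc1c(cc(OC(F)(F)F)cc1)Cl`, places the ring oxygen, a ring methylene and an isopropyl group on C8. The ester group sits on C1, and C6 is an unsubstituted methylene end. One new bond forms, C8-C6, and C6-C1 becomes single. As drawn, the step is an addition of a carbon radical to an alkene with an acceptor group.

The forecaster reasoned that the oxygen lone pair on C8 should make the radical strongly nucleophilic. Polar charge transfer to the methyl acrylate should lower the barrier noticeably. Pyramidalisation at C8 and the adjacent isopropyl group should cost some energy. The forecaster assumed that the large substrate would hold the methyl acrylate against its aromatic ring or ether chain, and that part of this binding would have to be given up at the transition state. That loss should raise the barrier. For the geometry, the forecaster reasoned that early character should favour a fairly long C8-C6 separation, and it judged the tertiary centre to favour the same.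

The optimised transition state has C8-C6 of length 2.28 Å in the transition structure, beside a C6-C1 separation of 1.36 Å at the saddle point. For the alkene bond, the two other structures show C6-C1 measuring 1.33 Å in the path's first minimum and a C6-C1 distance of 1.48 Å at the path's product end. The new bond appears in the product as a C8-C6 distance of 1.55 Å at the path's product end. The blind forecast of 2.31 Å for C8-C6 at the transition state was 0.03 Å too long.

How high does the barrier lie? The source of the structures and energies is OrbMol v2, a neural network potential. For the energies, barriers start from the complex of both partners, in gas-phase electronic energy. The calculation arrives at a barrier that comes to 2.4 kcal/mol. The blind forecast of 8.0 kcal/mol for the barrier proved 5.6 kcal/mol too high. For the whole step, the computation returns a reaction energy that comes to -22.1 kcal/mol from start to end of the path. A single conformer and arrangement of the partners was followed, and a lower one may exist. The potential approximates ωB97M-V in def2-TZVPD.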